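`COC(=O)C[N-:3]/[N+:4](C)=[N:6]/C.FC(F)(F)[C:7]#[CH:2]`

The drawing shows at once which groups stand on and next to the reacting atoms: a methyl ester group lies one methylene carbon away from N3, and a trifluoromethyl group sits on C7: `COC(=O)C[N-:3]/[N+:4](C)=[N:6]/C.FC(F)(F)[C:7]#[CH:2]>>COC(=O)C[N:3]1[N:4](C)[N:6](C)[C:7](C(F)(F)F)=[CH:2]1`. The step drawn here, read from left to right, is a 1,3-dipolar cycloaddition of an azimine to an alkyne. The azimine `C/[N:6]=[N+:4](\C)[N-:3]CC(=O)OC` is an open chain of three nitrogen atoms. Its end atom N3 bears the formal negative charge and the methylene carbon. The central atom N4 bears the formal positive charge and a methyl group. The other end atom, N6, bears a methyl group of its own and is joined to N4 by a double bond. The alkyne `[CH:2]#[C:7]C(F)(F)F` has a triple bond between the internal carbon C7 and the terminal carbon C2, which carries a hydrogen. Two bonds form in the step, one from each end of the nitrogen chain. N6-C7 joins the methyl-bearing end to the carbon with the trifluoromethyl group, and N3-C2 joins the end with the ester side chain to the carbon with the hydrogen. N6-N4 drops to a single bond. C7-C2, the triple bond of the alkyne, stands as a double bond in the product `COC(=O)CN1C=C(C(F)(F)F)N(C)N1C`. That product is a five-membered ring of three nitrogen atoms and two carbon atoms, and it is drawn with no formal charge. Every barrier is taken from the separated molecules; every barrier here is an electronic energy at B3LYP-D3(BJ)/def2-SVP; the geometries are those optimised in the gas phase, and a solvent model enters by single-point energies on them. From the gas phase to a conductor-like polarizable continuum model of toluene this step's barrier goes from 6.9 kcal/mol to 8.9 kcal/mol, a shift of +2.0 kcal/mol with the change of medium. Among the steps counted for the class, 406 in all, eight of ten shifts lie from +0.8 kcal/mol to +3.3 kcal/mol, around a median of +2.0 kcal/mol; this step is one of the counted; it lies within that span. With a further step of the class in view, the class's rule gives that step's barrier in the conductor-like model of toluene as the one in the gas phase plus 2.0 kcal/mol; the margin that goes with the estimate is 1.3 kcal/mol, the span's greatest distance from the median; the margin tells how well the one medium's barrier can stand in for the other's, nothing on the continuum model's accuracy; with 1.3 kcal/mol of margin on 2.0 kcal/mol, eight cases of ten share the sign of the shift, while its size runs from +0.8 kcal/mol to +3.3 kcal/mol. For the step at hand, 6.9 kcal/mol plus 2.0 kcal/mol gives 8.9 kcal/mol, the very value computed in the conductor-like model of toluene, to the tenth; without the 2.0 kcal/mol of the rule the gap is 2.0 kcal/mol.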